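`Clc1cccc([C:4]2=[CH:6][CH:1]=[CH:8]C[CH2:2]2)c1`

H2-C2 breaks and H2-C8 forms. These are the only two bonds to hydrogen that change when `Clc1cccc([C:4]2=[CH:6][CH:1]=[CH:8]C[CH2:2]2)c1` turns into `Clc1cccc([C:4]2=[CH:2]C[CH2:8][CH:1]=[CH:6]2)c1`. One hydrogen atom leaves one ring carbon and arrives at another.

What happens to the carbon chain between the two ends? C2 is joined to C4, C4 to C6, C6 to C1 and C1 to C8. In the reactant the double bonds are drawn at C4-C6 and C1-C8. C4-C6 drops to a single bond, and C1-C8 drops to a single bond as well. C2-C4 rises to a double bond, and so does C6-C1. The diene unit is thus moved by one position along the six-membered ring, while the chlorophenyl group stays on C4 throughout. Reactant and product are isomers, each a cyclohexadiene, with the aryl group at one end of the diene in the reactant and on an inner carbon of the diene in the product.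

How is the energy of this step to be counted? All geometries, the saddle point and the two minima, were optimised at one level, and what follows is electronic energy at B3LYP-D3(BJ)/def2-SVP in the gas phase wherever nothing else is named, with each barrier counted from the reactant at its lowest located minimum.

How high does the hydrogen have to be carried, and what do the other two levels, as single points on the same set of structures, give for that height? In the calculation, with the saddle point and the minima on both sides kept as optimised at B3LYP-D3(BJ)/def2-SVP, the barrier in electronic energy above the reactant at its lowest located minimum in the gas phase comes to 44.0 kcal/mol at B3LYP-D3(BJ)/def2-SVP, 45.1 kcal/mol at M06-2X/def2-TZVP and 42.2 kcal/mol at PBE0-D3(BJ)/def2-SVP.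

What is the shift for each of the two single-point levels against the level of the geometries? Taking the one with the other basis set to begin with, going from B3LYP-D3(BJ)/def2-SVP to M06-2X/def2-TZVP//B3LYP-D3(BJ)/def2-SVP, in electronic energy in the gas phase, raises the barrier, counted from the reactant at its lowest located minimum, by 1.1 kcal/mol. For the remaining level, going from B3LYP-D3(BJ)/def2-SVP to PBE0-D3(BJ)/def2-SVP//B3LYP-D3(BJ)/def2-SVP, in electronic energy in the gas phase, lowers the barrier, counted from the reactant at its lowest located minimum, by 1.9 kcal/mol.

Where does the product lie against the reactant? The optimised structures yield a reaction energy of 1.6 kcal/mol in electronic energy between the separate, relaxed molecules of the two sides at B3LYP-D3(BJ)/def2-SVP in the gas phase. The next level in turn has a reaction energy of 1.0 kcal/mol in electronic energy between the separate, relaxed molecules of the two sides at M06-2X/def2-TZVP//B3LYP-D3(BJ)/def2-SVP in the gas phase. The third level comes with a reaction energy of 1.6 kcal/mol in electronic energy between the separate, relaxed molecules of the two sides at PBE0-D3(BJ)/def2-SVP//B3LYP-D3(BJ)/def2-SVP in the gas phase.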